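I start from the drawing: `Br[c:1]1[cH:6][cH:7]o[cH:5]1.CS(=O)(=O)[C:9]#[C:2]c1ccccc1>>CS(=O)(=O)[C:9]1=[C:2](c2ccccc2)[C@@H:5]2O[C@H:7]1[CH:6]=[C:1]2Br`. On the left stands a five-membered ring with one oxygen. C5 and C7 are the two ring carbons joined to that oxygen. Bromine sits on C1, the neighbour of C5. C6 lies between C1 and C7 and carries hydrogen. The other partner is an alkyne. C9 carries the methylsulfonyl group. C2 carries the phenyl group.

Now the bonds. Two bonds form: C7-C9 and C5-C2. C6-C1 rises to a double bond. C7-C6 and C1-C5 each drop to a single bond. C9-C2 drops to a double bond. The oxygen ends as a bridge across a new six-membered carbon ring.

The step drawn here, read from left to right, is a Diels-Alder reaction with an alkyne as the dienophile. A second start with the sulfonyl group turned by a quarter turn about its bond to the alkyne carbon led to another saddle point, about as high in electronic energy (b3lyp-d3bj with def2-svp), so the saddle point given here is one of the two found, and its barrier is not shown to be the lowest.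

What would one expect before any number? The forecaster reasoned that furan rings are reluctant in this role. It expected the sulfonyl group to activate the alkyne. It judged that this activation should leave the reluctance in place. For the far end, the forecaster thought that the product would lose the stabilisation of the furan ring. It reasoned that two strong sigma bonds should be gained and a conjugated sulfonyl alkene kept. It concluded that the reaction should run clearly downhill, though less so than for a diene with no such ring to give up.

I need an energy now. The level is ωB97M-V/def2-TZVP//B3LYP-D3(BJ)/def2-SVP in the gas phase, the energies are given in electronic energy and a barrier is counted from the separated molecules, unless something else is named. For the saddle point I take a 15.4 kcal/mol barrier above the separated molecules, in electronic energy at ωB97M-V/def2-TZVP//B3LYP-D3(BJ)/def2-SVP in the gas phase. The blind forecast of 22.0 kcal/mol for the barrier in electronic energy above the separated molecules at ωB97M-V/def2-TZVP//B3LYP-D3(BJ)/def2-SVP in the gas phase was 6.6 kcal/mol too high.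

But where does the count begin? The two partners also form a complex at the reactant end of the path. That starting point comes with a 22.9 kcal/mol barrier above the complex of the two partners, in electronic energy at ωB97M-V/def2-TZVP//B3LYP-D3(BJ)/def2-SVP in the gas phase.

I turn to the gap between the two starting points, on the level of the geometry.

Counted from the complex of the two partners the barrier in electronic energy at B3LYP-D3(BJ)/def2-SVP in the gas phase is 11.7 kcal/mol higher than counted from the separated molecules. The depth of the complex is no sharp number here: in a double-zeta basis close partners borrow each other's basis functions, and that lowers both the complex and the transition state by a few kcal/mol against the separated molecules.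

Next I keep the structures and change the method. With the saddle point and the minima on both sides kept as optimised at B3LYP-D3(BJ)/def2-SVP, the barrier in electronic energy above the separated molecules in the gas phase comes to 8.5 kcal/mol at B3LYP-D3(BJ)/def2-SVP, 12.3 kcal/mol at M06-2X/6-31G(d), 5.9 kcal/mol at PBE0-D3(BJ)/def2-SVP, 17.9 kcal/mol at ωB97X-D/def2-TZVP and 15.4 kcal/mol at ωB97M-V/def2-TZVP.

I take the shifts one at a time, each against the level of the geometry. Going from B3LYP-D3(BJ)/def2-SVP to M06-2X/6-31G(d)//B3LYP-D3(BJ)/def2-SVP, in electronic energy in the gas phase, raises the barrier, counted from the separated molecules, by 3.8 kcal/mol. Going from B3LYP-D3(BJ)/def2-SVP to PBE0-D3(BJ)/def2-SVP//B3LYP-D3(BJ)/def2-SVP, in electronic energy in the gas phase, lowers the barrier, counted from the separated molecules, by 2.6 kcal/mol. Then going from B3LYP-D3(BJ)/def2-SVP to ωB97X-D/def2-TZVP//B3LYP-D3(BJ)/def2-SVP, in electronic energy in the gas phase, raises the barrier, counted from the separated molecules, by 9.4 kcal/mol.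

I add the continuum solvents last. At B3LYP-D3(BJ)/def2-SVP, in electronic energy, a conductor-like polarizable continuum model of acetonitrile in place of the gas phase raises the barrier, counted from the separated molecules, by 2.0 kcal/mol. Alongside it, at B3LYP-D3(BJ)/def2-SVP, in electronic energy, the SMD (solvation model based on density) continuum model of acetonitrile in place of the gas phase raises the barrier, counted from the separated molecules, by 1.7 kcal/mol.

The second solvent comes next. At B3LYP-D3(BJ)/def2-SVP, in electronic energy, a conductor-like polarizable continuum model of toluene in place of the gas phase raises the barrier, counted from the separated molecules, by 1.1 kcal/mol. Alongside it, at B3LYP-D3(BJ)/def2-SVP, in electronic energy, the SMD (solvation model based on density) continuum model of toluene in place of the gas phase raises the barrier, counted from the separated molecules, by 1.3 kcal/mol.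

Where does the step lead? The two sides show a reaction energy of -24.4 kcal/mol between the separate, relaxed molecules of the two sides, in electronic energy at ωB97M-V/def2-TZVP//B3LYP-D3(BJ)/def2-SVP in the gas phase. The blind forecast of -20.0 kcal/mol for the reaction energy in electronic energy between the separate, relaxed molecules of the two sides at ωB97M-V/def2-TZVP//B3LYP-D3(BJ)/def2-SVP in the gas phase was 4.4 kcal/mol too high. The geometry's method gives a reaction energy of -14.6 kcal/mol between the minima at the two ends of the path, in electronic energy at B3LYP-D3(BJ)/def2-SVP in the gas phase. The path ends with a reaction energy of -16.9 kcal/mol between the minima at the two ends of the path, in electronic energy at ωB97M-V/def2-TZVP//B3LYP-D3(BJ)/def2-SVP in the gas phase.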